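Which bonds have to be made and which have to be broken in `[H]/[N:3]=[C:9](/C)CC.C[CH2:2][CH2:4][NH2:6]>>[NH:6]=[CH2:4].CC[C:9](C)([NH2:3])[CH2:2]C`? C2-C9 and H6-N3 are made, and C4-C2 and N6-H6 are broken. Steps of two public data sets, computed anew, with the same pattern of forming, breaking and order-changing bonds between the same elements make up its class.

Now take the molecules one at a time. What is `[H]/[N:3]=[C:9](/C)CC`? It is an imine: C9 carries a methyl group and an ethyl group and is double-bonded to N3, and N3 bears one hydrogen. C9 itself bears no hydrogen. And `C[CH2:2][CH2:4][NH2:6]`? That is propylamine, a straight chain of three carbons ending in an amino group. A methyl group sits on C2, C2 is joined to C4, and C4 is joined to N6. N6 bears two hydrogens, and one of them is H6. C2 and C4 are both methylene carbons, each with two hydrogens of its own.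

What happens to the chain of the amine? It is cut between C2 and C4: C4-C2 breaks, and C2, with its methyl group and its two hydrogens, is bound to C9 as C2-C9 forms. What happens at the nitrogens? H6 passes from N6 to N3: N6-H6 breaks and H6-N3 forms. C4-N6 rises to a double bond, and C9-N3 drops to a single bond. Walk round the changing bonds: C2 to C4, C4 to N6, N6 to H6, H6 to N3, N3 to C9, and C9 back to C2. These are the six atoms of the ring that the reacting atoms form at the saddle point.

What is new in the products? One is `[CH2:4]=[NH:6]`, methanimine, where C4 bears two hydrogens and a double bond to N6, and N6 bears one hydrogen. The other is `CC[C:9](C)([NH2:3])[CH2:2]C`, where C9 bears a methyl group, two ethyl groups and an amino group.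

Geometries from B3LYP-D3(BJ)/def2-SVP; on them electronic energies in the gas phase, barriers from the separated molecules. 81.3 kcal/mol at M06-2X/def2-TZVP, 82.6 kcal/mol at ωB97M-V/def2-TZVP: this step's barrier moves by +1.3 kcal/mol between the two. Among the 88 steps of its class computed alike the median move is +1.9 kcal/mol; between +0.4 kcal/mol and +2.6 kcal/mol lie eight of ten: this step lies inside that span. For a next step of this class computed alike: add the class's median to the barrier at M06-2X/def2-TZVP and allow for 1.5 kcal/mol: in eight of ten or more of these steps the sum lay that near the barrier at ωB97M-V/def2-TZVP. For this step too the sum came within the allowance: 83.2 kcal/mol, 0.6 kcal/mol from its barrier at ωB97M-V/def2-TZVP; with nothing added the two barriers lie 1.3 kcal/mol apart; this step is one of the 88 steps counted.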